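Start with the groups on the reacting atoms. In the furan `C[c:9]1o[c:2](C)[cH:3][cH:5]1` the two carbons next to the ring oxygen, C9 and C2, each carry a methyl group, while C5 and C3 carry only hydrogen. In the enal `O=C[CH:4]=[CH2:8]` the aldehyde group sits on C4, and C8 is a plain methylene end.

The product `C[C@:9]12O[C@:2](C)([CH:3]=[CH:5]1)[C@@H:4](C=O)[CH2:8]2` tells which bonds have to be made. C9-C8 forms and C2-C4 forms, and the oxygen is left as a bridge between C9 and C2. C9-C5 drops to a single bond, C3-C2 drops to a single bond and C8-C4 drops to a single bond, while C5-C3 rises to a double bond. Both new bonds land on carbons that already bear a methyl group, and one of them also lands on the carbon that bears the aldehyde.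

At the saddle point the reacting atoms form a ring of six atoms; its shape is exo, with the enal s-cis. This saddle point and the minima on both sides were optimised at B3LYP-D3(BJ)/def2-SVP in the gas phase, and the other levels are single points on those geometries.

For somebody who reads a barrier in a paper, two things are open. How much does the number depend on the level that is named beside it? And which way does each change of level go?

A word on conventions comes before any energy: unless something else is named, an energy here is an electronic energy at B3LYP-D3(BJ)/def2-SVP in the gas phase, and a barrier is counted from the separated molecules.

Keeping the same method and exchanging only the basis set comes first: set against B3LYP-D3(BJ)/def2-SVP, B3LYP-D3(BJ)/6-31G(d)//B3LYP-D3(BJ)/def2-SVP moves the barrier, counted from the separated molecules, by 0.3 kcal/mol, which counts as about the same, both in electronic energy in the gas phase. Then comes the other method: set against B3LYP-D3(BJ)/def2-SVP, M06-2X/6-31G(d)//B3LYP-D3(BJ)/def2-SVP raises the barrier, counted from the separated molecules, by 1.7 kcal/mol, both in electronic energy in the gas phase.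

Now the heights themselves, in that order of levels: on the geometries optimised at B3LYP-D3(BJ)/def2-SVP, the saddle point's and those of the minima on both sides, the barrier in electronic energy above the separated molecules in the gas phase comes to 12.5 kcal/mol at B3LYP-D3(BJ)/def2-SVP, 12.2 kcal/mol at B3LYP-D3(BJ)/6-31G(d) and 14.2 kcal/mol at M06-2X/6-31G(d).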